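`FC(F)(F)[C:6]#[N+:4][O-:5].COC(=O)O[CH:9]=[C:7](C)C`

Start with what the drawing alone shows. C6 carries the trifluoromethyl group and is triply bonded to N4, which bears O5 with its negative charge. C9 carries a hydrogen and the oxygen of a methyl carbonate group, and it is double-bonded to C7, which bears two methyl groups. The step as drawn is `FC(F)(F)[C:6]#[N+:4][O-:5].COC(=O)O[CH:9]=[C:7](C)C>>COC(=O)O[C@H:9]1[C:6](C(F)(F)F)=[N:4][O:5][C:7]1(C)C`. The step drawn here, read from left to right, is a 1,3-dipolar cycloaddition of a nitrile oxide to an alkene. Two bonds form, C6-C9 and O5-C7. C9-C7 drops to a single bond, and C6-N4 drops from a triple to a double bond. The product holds a ring of five atoms.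

What can be said about the climb from these structures alone? The forecaster reasoned that the trifluoromethyl group should lower the empty orbital of the nitrile oxide. It reasoned that the carbonate oxygen should raise the filled orbital of the alkene. The forecaster concluded that this match should keep the barrier down. The forecaster expected the two methyl groups on C7 to add some cost as O5 approached. For the end of the step, the forecaster reasoned that the two new single bonds should outweigh what the pi bonds give up.

What is needed now is a number, and a statement of what kind of number it is. The setting, unless another is named: electronic energy, ωB97M-V/def2-TZVP//B3LYP-D3(BJ)/def2-SVP, the gas phase, with a barrier measured from the separated molecules. The saddle point stands at a barrier of 12.7 kcal/mol above the separated molecules, in electronic energy at ωB97M-V/def2-TZVP//B3LYP-D3(BJ)/def2-SVP in the gas phase. The blind forecast of 11.0 kcal/mol for the barrier in electronic energy above the separated molecules at ωB97M-V/def2-TZVP//B3LYP-D3(BJ)/def2-SVP in the gas phase came out 1.7 kcal/mol too low, which counts as a hit.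

A careful reader asks what that figure leaves out, and the vibrations are the obvious candidate. Next comes a barrier of 13.1 kcal/mol above the separated molecules, in electronic energy with zero-point energy at ωB97M-V/def2-TZVP//B3LYP-D3(BJ)/def2-SVP in the gas phase. After that stands a barrier of 12.7 kcal/mol above the separated molecules, in enthalpy at ωB97M-V/def2-TZVP//B3LYP-D3(BJ)/def2-SVP in the gas phase. What of free energy? Here the calculation has a barrier of 27.5 kcal/mol above the separated molecules, in free energy (harmonic, 1 atm) at ωB97M-V/def2-TZVP//B3LYP-D3(BJ)/def2-SVP in the gas phase.

Can the soft vibrations be trusted in that figure? The treatment of low modes after Grimme gives each vibration an entropy between that of a harmonic oscillator and that of a free rotor, closer to the rotor the softer the vibration, while zero-point energy and enthalpy stay harmonic. That treatment yields a barrier of 27.6 kcal/mol above the separated molecules, in free energy (low modes after Grimme, 1 atm) at ωB97M-V/def2-TZVP//B3LYP-D3(BJ)/def2-SVP in the gas phase. Does the standard state matter as well? The harmonic treatment gives a barrier of 25.6 kcal/mol above the separated molecules, in free energy (harmonic, 1 M) at ωB97M-V/def2-TZVP//B3LYP-D3(BJ)/def2-SVP in the gas phase. The Grimme treatment gives a barrier of 25.7 kcal/mol above the separated molecules, in free energy (low modes after Grimme, 1 M) at ωB97M-V/def2-TZVP//B3LYP-D3(BJ)/def2-SVP in the gas phase.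

One assumption remains to be tested: where does the count begin? The two partners can settle into a complex at the reactant end of the path. The saddle point then stands at a barrier of 18.0 kcal/mol above the complex of the two partners, in electronic energy at ωB97M-V/def2-TZVP//B3LYP-D3(BJ)/def2-SVP in the gas phase. From that same zero, the free-energy count gives a barrier of 21.4 kcal/mol above the complex of the two partners, in free energy (harmonic, 1 M) at ωB97M-V/def2-TZVP//B3LYP-D3(BJ)/def2-SVP in the gas phase. How far apart do the two zeros lie at the geometry level? Counted from the complex of the two partners the barrier in electronic energy at B3LYP-D3(BJ)/def2-SVP in the gas phase is 7.9 kcal/mol higher than counted from the separated molecules. The depth of the complex is no sharp number here: in a double-zeta basis close partners borrow each other's basis functions, and that lowers both the complex and the transition state by a few kcal/mol against the separated molecules.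

And where does the step lead? The path has a -51.8 kcal/mol reaction energy between the minima at the two ends of the path, in electronic energy at ωB97M-V/def2-TZVP//B3LYP-D3(BJ)/def2-SVP in the gas phase. It also has a -41.6 kcal/mol reaction energy between the minima at the two ends of the path, in electronic energy at B3LYP-D3(BJ)/def2-SVP in the gas phase. The two sides show a -57.7 kcal/mol reaction energy between the separate, relaxed molecules of the two sides, in electronic energy at ωB97M-V/def2-TZVP//B3LYP-D3(BJ)/def2-SVP in the gas phase. The blind forecast of -45.0 kcal/mol for the reaction energy in electronic energy between the separate, relaxed molecules of the two sides at ωB97M-V/def2-TZVP//B3LYP-D3(BJ)/def2-SVP in the gas phase came out 12.7 kcal/mol too high.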